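Groups first. In the step as drawn, `C[C@@:5]1([CH:3]=O)[CH:2]=[CH:6][CH:8]=[C:9]1C1CC1>>C[C:5]1=[CH:2][CH:6]=[CH:8][C@:9]1(C1CC1)[CH:3]=O`, C5 carries a methyl group and a formyl group, and its ring neighbour C9 carries a cyclopropyl group.

The step drawn here, read from left to right, is a [1,5]-sigmatropic shift of an acyl group around a cyclopentadiene ring.

The reactant, `C[C@@:5]1([CH:3]=O)[CH:2]=[CH:6][CH:8]=[C:9]1C1CC1`, has a five-membered all-carbon ring that runs C5, C2, C6, C8, C9 and back to C5. C5 is the one saturated ring carbon. Its four bonds go to the methyl carbon, to the formyl carbon C3, and to the ring atoms C2 and C9. These four partners all differ, and C5 is the stereocentre of the drawing. The other four ring atoms make up the diene: C2 is double-bonded to C6, C8 is double-bonded to C9, and a single bond joins C6 and C8. C2, C6 and C8 each carry one hydrogen. C9 carries none; its partners are C5, C8 and the attached carbon of the three-membered cyclopropyl ring. C3 carries one hydrogen and a doubly bonded oxygen.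

Six bonds change: one forms, one breaks, and four change order. C3-C5 breaks and C3-C9 forms. Around the ring, C5-C2 rises to a double bond and C8-C6 rises to a double bond, while C9-C8 drops to a single bond and C6-C2 drops to a single bond. No hydrogen changes its carbon in this step, and the cyclopropyl ring and the carbon-oxygen double bond of the formyl group stay as drawn.

The product, `C[C:5]1=[CH:2][CH:6]=[CH:8][C@@:9]1([CH:3]=O)C1CC1`, has its saturated ring carbon at C9, which now bears the formyl group and the cyclopropyl group and is the new stereocentre, and C5 is a doubly bonded ring carbon bearing the methyl group.

B3LYP-D3(BJ)/def2-SVP for energies, geometries and harmonic frequencies alike, an ideal gas at 298.15 K and 1 atm; in this class one molecule passes through the saddle point, and barriers count from the reactant at its lowest located minimum. A Gibbs free energy of activation adds to the electronic barrier the changes in zero-point energy, thermal enthalpy and, times minus the temperature, entropy. A correction of -0.1 kcal/mol leads from 14.2 kcal/mol in electronic energy to 14.1 kcal/mol in free energy. Four in five of 145 counted reactions of the class show a correction from -1.4 kcal/mol to +0.1 kcal/mol, median -0.6 kcal/mol; here it lies inside that range. Among these reactions a correction of -0.6 kcal/mol brought the electronic barrier to the one in free energy, within a margin of 0.8 kcal/mol, in at least four cases in five. What the median correction gives here, 13.6 kcal/mol, misses the computed 14.1 kcal/mol by 0.5 kcal/mol: inside the margin.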